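`CO[B:8](OC)[CH2:7]/[CH:9]=[CH:4]/Cl.c1coc([CH:2]=[O:1])n1`

The bonds to make and break run between C4 and C2, between B8 and O1, and between C7 and B8, as labelled in this reaction: `CO[B:8](OC)[CH2:7]/[CH:9]=[CH:4]/Cl.c1coc([CH:2]=[O:1])n1>>CO[B:8](OC)[O:1][C@@H:2](c1ncco1)[C@H:4](Cl)[CH:9]=[CH2:7]`. The step drawn here, read from left to right, is an allylboration of an aldehyde.

The boron compound `CO[B:8]([CH2:7]/[CH:9]=[CH:4]/Cl)OC` carries a three-carbon chain on boron. B8 bears two methoxy groups and the methylene carbon C7. C7 is joined to C9, and a double bond links C9 to C4. C4 bears one hydrogen and a chlorine, and as drawn the chlorine and C7 lie on opposite sides of that double bond. The other reactant, `[O:1]=[CH:2]c1ncco1`, is an aldehyde built on an oxazole ring: the ring holds one oxygen and one nitrogen, and on the ring carbon between these two stands the formyl group, with C2 as its carbon and O1 as its oxygen. C2 bears one hydrogen.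

C4-C2 forms, joining the chlorine-bearing end of the chain to the formyl carbon. B8-O1 forms and C7-B8 breaks, so boron is bonded to the chain no longer and sits on oxygen. In the same step C4-C9 drops to a single bond, C9-C7 rises to a double bond, and O1-C2 drops to a single bond. At the saddle point the reacting atoms B8, C7, C9, C4, C2 and O1 form a ring of six atoms, a boat.

The product `[CH2:7]=[CH:9][C@@H:4](Cl)[C@@H:2]([O:1][B:8](OC)OC)c1ncco1` has its new carbon-carbon bond between two stereocentres, C2 and C4. C2 now bears O1, the oxazole ring and a hydrogen; C4 bears the chlorine, a hydrogen and a vinyl group ending in C7; B8 bears three oxygens.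

Gas phase, electronic energies, barriers from the separated molecules; the geometries come from B3LYP-D3(BJ)/def2-SVP. This step's barrier is 15.8 kcal/mol at M06-2X/def2-TZVP and 17.8 kcal/mol at ωB97M-V/def2-TZVP: it moves by +2.0 kcal/mol. The 56 steps of its class computed alike show +2.2 kcal/mol in the median for that change, eight of ten between +1.6 kcal/mol and +3.0 kcal/mol: this step lies inside that span. A next step of this class computed alike: its barrier at M06-2X/def2-TZVP plus the class's median, give or take 0.8 kcal/mol, is what to expect at ωB97M-V/def2-TZVP: it held in eight of ten or more of these steps. Tried on this step: 18.0 kcal/mol expected, 17.8 kcal/mol found at ωB97M-V/def2-TZVP: off by 0.2 kcal/mol, inside the allowance.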